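Question: for the step `[H]/N=[CH:9]/[NH:7][C:4](=C)[OH:2]>>[H]/N=[CH:9]/[OH:2].C=[C:4]=[NH:7]`, how high is the barrier, how long are the two breaking bonds at the saddle point, and where on the path does that saddle point lie?

The forecaster could see the drawn structures, the list of bonds that change, the level and the medium. It could see no energy, no length and no bond order. The drawing shows this. In `[H]/N=[CH:9]/[NH:7][C:4](=C)[OH:2]` the nitrogen N7 links the amidine carbon C9 to the enol carbon C4, and C4 carries the hydroxyl oxygen O2. In the products O2 sits on C9, giving `[H]/N=[CH:9]/[OH:2]`, while C4 and N7 stay with each other in `C=[C:4]=[NH:7]`. C9-O2 forms. N7-C9 breaks and C4-O2 breaks. The reacting atoms C4, O2, C9 and N7 close a ring of four atoms at the transition state.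

From this the forecaster reasoned that a four-centre shift should be electronically disfavoured. It argued that the migrating oxygen would have to bridge two carbons with a single lone pair doing the work. It thought that the cleavage of the carbon-nitrogen bond would go uncompensated until the cumulene was close to complete. On the barrier, the forecaster expected a value in the range it associated with thermal four-centre shifts that end in fragmentation. The forecaster also reasoned that the reactant's conjugation would be given up and that the cumulated fragment would be costly in energy, so it expected a transition state that looks like the products. For the geometry it expected both breaking bonds to be stretched considerably. It guessed that C4-O2 would stand beyond its equilibrium length, and it thought that the N7-C9 stretch should be helped by the double bond developing between C4 and N7.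

Now the calculation, geometry to begin with. The carbon-nitrogen bond starts with N7-C9 measuring 1.36 Å at the reactant end of the path, and the optimised saddle point has N7-C9 measuring 1.93 Å at the transition state. On this distance, the forecast of 1.80 Å for N7-C9 was 0.13 Å too short, which counts as a hit. The carbon-oxygen bond of the enol starts with C4-O2 measuring 1.33 Å at the reactant end of the path and reaches C4-O2 measuring 1.51 Å at the transition state. The forecast of 1.90 Å for C4-O2 was 0.39 Å too long. The new bond shows C9-O2 measuring 1.58 Å, against C9-O2 measuring 1.35 Å at the product end of the path. The motion across the saddle point belongs to a single imaginary frequency of 447i cm-1, and N7-C9 makes up 61% of the stretching of the three forming and breaking bonds in the imaginary mode.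

How far has each bond come? A convention is needed here: bond orders are Wiberg bond orders in the IAO basis and charges are IAO charges, at B3LYP-D3(BJ)/def2-SVP. By this count N7-C9 stands at 67% of its change in bond order at the transition state, C9-O2 stands at 61% of its change in bond order, and C4-O2 stands at 33% of its change in bond order. Over the set, the three forming and breaking bonds have made 54% of their change in bond order on average. As for the place of the saddle point on the path, the blind forecast that the transition state would be late does not hold: this is a central transition state.

The energy remains, and its convention comes in now: what follows is electronic energy at ωB97M-V/def2-TZVP on geometries from B3LYP-D3(BJ)/def2-SVP in the gas phase wherever nothing else is named, with each barrier counted from the minimum at the reactant end of the path. The products lie at a 26.1 kcal/mol reaction energy in electronic energy between the minima at the two ends of the path at ωB97M-V/def2-TZVP//B3LYP-D3(BJ)/def2-SVP in the gas phase. For the climb, two other functionals can be set beside the reference: the geometry level itself yields a barrier of 88.3 kcal/mol in electronic energy above the minimum at the reactant end of the path at B3LYP-D3(BJ)/def2-SVP in the gas phase. A second functional yields a barrier of 85.1 kcal/mol in electronic energy above the minimum at the reactant end of the path at M06-2X/def2-TZVP//B3LYP-D3(BJ)/def2-SVP in the gas phase. The reference value is a barrier of 83.7 kcal/mol in electronic energy above the minimum at the reactant end of the path at ωB97M-V/def2-TZVP//B3LYP-D3(BJ)/def2-SVP in the gas phase. Against that value, the blind forecast of 48.0 kcal/mol for the barrier in electronic energy above the minimum at the reactant end of the path at ωB97M-V/def2-TZVP//B3LYP-D3(BJ)/def2-SVP in the gas phase was 35.7 kcal/mol too low.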